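How high is the barrier for this step? We put the drawing on the board.

`Cc1nc(-c2c[nH]c([CH:3]=[O:5])c2)cs1.[FeH2:9]<-1<-2(<-[NH:4](CC[P:8]2(C)C)CC[P:1]1(C)C)<-[C-]#[O+]>>Cc1nc(-c2c[nH]c([CH2:3][O-:5])c2)cs1.[FeH+:9]<-1<-2(<-[C-]#[O+])<-[P:8](CC[NH:4]2CC[P:1]1(C)C)(C)C`

What happens here is a hydride transfer from iron to a carbonyl carbon, which gives an ion pair. As the drawing has it, C3-H9a forms while Fe9-H9a breaks. OrbMol v2 (a neural network potential) produced the structures and energies. In the starting complex Fe9 holds carbon monoxide and an amine pincer with two dimethylphosphino arms, and Fe9 also holds H9b and H9a. The carbonyl carbon C3 sits on a pyrrole ring, and that ring carries a thiazole ring with a methyl group. At the start the two drawn molecules lie together as one complex. Arrows in the drawing mark ligands that give both electrons of the bond.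

The forecaster had the drawing, the kind of step, the method and a note on the starting form, but no number. The forecaster saw H9b and H9a opposite each other on iron, each weakening the other's hold, and judged H9a unusually ready to leave. It weighed the pull of the carbon monoxide against the good donors, the amine and the two phosphino arms, and still took the metal as strongly hydridic, with the methyl groups on phosphorus leaving the approach open. The electron-rich pyrrole ring, it reasoned, pushed density into C3 and made the aldehyde a weaker acceptor, which raised the barrier somewhat, and the thiazolyl group offset this only slightly. The forecaster judged that H4, and the pyrrole hydrogen if the ring turned, could hydrogen-bond to O5 and steady the charge building there, and it expected a modest barrier. It reasoned that separating charge in the gas phase was costly, and that although Coulomb attraction, the hydrogen bonds and the new carbon-hydrogen bond won much of this back, the loss of the iron-hydride bond and the pyrrole conjugation left the step mildly uphill. From an uphill step the forecaster expected a somewhat late saddle point, with Fe9-H9a stretched and C3-H9a still long.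

We go through the saddle point first, bond by bond. No bond lengths are given for the start and the end, as too few were checked. At the saddle point C3-H9a comes to 1.61 Å, and Fe9-H9a measures 1.64 Å in the transition structure. On C3-H9a in the transition structure the forecaster offered 1.70 Å, which is 0.09 Å too long, and for Fe9-H9a at the saddle the forecast came to 1.65 Å, 0.01 Å too long. O5···H4 measures 1.83 Å at the saddle, and N4-H4 is 1.03 Å at the saddle. At the transition state O5-C3 is 1.25 Å. At the saddle point Fe9-N4 reads 2.07 Å, and at the saddle point Fe9-P8 comes to 2.18 Å. Fe9-P1 stands at 2.18 Å in the transition structure, and at the transition state Fe9-H9b comes to 1.55 Å. H4 stays on N4, and at the end it holds O5 in an ion pair, and its own move was not followed. We follow H9a to the end of the step. At the end H9a still bridges to Fe9, a contact that is not drawn.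

All three points were computed with paired spins, as a singlet. OrbMol v2 was fitted to ωB97M-V/def2-TZVPD; a small network taught at this level on like steps corrected the electronic energies. Zero-point energy is missing from the electronic energies, and a hydrogen moves in this step. The measure is gas-phase electronic energy, from the first minimum. We find a climb of 6.1 kcal/mol to the saddle point. A single arrangement and conformer of the partners was followed, and a lower one is not ruled out. The guess of 10.0 kcal/mol for the barrier lay 3.9 kcal/mol too high. The second minimum sits 3.0 kcal/mol above the first, and that leaves 3.1 kcal/mol for the reverse step. On end minus start the forecaster named 5.0 kcal/mol, which is 2.0 kcal/mol too high.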